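The four-membered ring of `O=[C:6]1[CH:1]=[C:4](OC(F)(F)F)[C@H:5]1F` carries a carbonyl group at C6, a hydrogen at C1, a trifluoromethoxy group at C4 and, at C5, one fluorine beside one hydrogen. C1 and C4 are joined by the double bond of the ring, and C5 is the only saturated ring carbon. C5 is bonded to both C4 and C6, so the carbon that bears the fluorine stands next to the carbon that bears the trifluoromethoxy group, and also next to the carbonyl carbon.

Two paths leave this one structure, and they share the same list of bond changes. C6-C5 breaks, C6-C1 rises to a double bond, C4-C5 rises to a double bond and C1-C4 drops to a single bond, which opens the ring to a ketene with C6 as its central carbon. The Z-alkene path is `O=[C:6]1[CH:1]=[C:4](OC(F)(F)F)[C@H:5]1F>>O=[C:6]=[CH:1]/[C:4](OC(F)(F)F)=[CH:5]/F`, and the E-alkene path is `O=[C:6]1[CH:1]=[C:4](OC(F)(F)F)[C@H:5]1F>>O=[C:6]=[CH:1]/[C:4](OC(F)(F)F)=[CH:5]\F`. The paths therefore go by the name of the new alkene. In the Z-alkene the fluorine on C5 stands on the same side of the C4-C5 double bond as the trifluoromethoxy group, and in the E-alkene it stands on the same side as C1.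

The forecaster pictured a conrotatory ring opening in which the two paths would differ only in the sense of rotation at C5. It reasoned that outward rotation of the fluorine would give the Z-alkene and that inward rotation would give the E-alkene. The forecaster argued that an inward fluorine would push its lone pairs into the region where the breaking bond turns into the new pi system. It reasoned, mistakenly, that outward rotation would let the low-lying antibonding orbital of the carbon-fluorine bond mix favourably with the developing pi density at C5; the favourable mixing is in fact that of a fluorine lone pair with the antibonding orbital of the breaking C6-C5 bond. The trifluoromethoxy group on C4 was thought to act on both paths nearly equally. The forecaster expected that the Z-alkene path would have the lower barrier, and it guessed a figure for the gap between the two.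

Energies are given in electronic energy at ωB97M-V/def2-TZVP//B3LYP-D3(BJ)/def2-SVP in the gas phase, unless something else is named, and a barrier is counted from the reactant at its lowest located minimum. The blind forecast that the Z-alkene path would have the lower barrier holds: the barrier in electronic energy above the reactant at its lowest located minimum at ωB97M-V/def2-TZVP//B3LYP-D3(BJ)/def2-SVP in the gas phase on the E-alkene path, 34.5 kcal/mol, is higher than that on the Z-alkene path, 25.2 kcal/mol. On the size of the separation, the blind forecast of 6.0 kcal/mol for the gap by which the Z-alkene path would lie below the other, both barriers taken in electronic energy above the reactant at its lowest located minimum at ωB97M-V/def2-TZVP//B3LYP-D3(BJ)/def2-SVP in the gas phase, came out 3.3 kcal/mol too small. In the calculation, the barrier in electronic energy above the reactant at its lowest located minimum at ωB97M-V/def2-TZVP//B3LYP-D3(BJ)/def2-SVP in the gas phase of the Z-alkene path lies 9.3 kcal/mol below that of the E-alkene path. The Z-alkene path is favoured over the E-alkene path, of the paths computed.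

The two saddle points can now be set beside each other, beginning with the bond that breaks. By bond order is meant the Wiberg bond order in the IAO basis, at B3LYP-D3(BJ)/def2-SVP. The two paths are about the same in the C6-C5 distance and the share of its change in bond order that C6-C5 has made, all at the transition state. As for the place of the saddle point along the path, the transition state is central in both paths.

The two ketene products are the next structures to compare. The reaction energy in electronic energy between the separate, relaxed molecules of the two sides at ωB97M-V/def2-TZVP//B3LYP-D3(BJ)/def2-SVP in the gas phase on the Z-alkene path, 2.7 kcal/mol, is higher than that on the E-alkene path, 1.6 kcal/mol. The barriers can also be read from the calculations that supplied the geometries. The barrier in electronic energy above the reactant at its lowest located minimum at B3LYP-D3(BJ)/def2-SVP in the gas phase on the E-alkene path, 30.5 kcal/mol, is higher than that on the Z-alkene path, 21.1 kcal/mol.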